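Which bonds have to be made and broken in this step, and what sits at each reacting atom?

The bonds to look at stand in this drawing: `[CH2:2]=[NH+:3][CH2-:1].CN(C)[CH:8]=[CH2:6]>>CN(C)[C@H:8]1[CH2:1][NH:3][CH2:2][CH2:6]1`.

The step drawn here, read from left to right, is a 1,3-dipolar cycloaddition of an azomethine ylide to an alkene.

Two bonds form, C2-C6 and C1-C8. No bond breaks as drawn; C2-N3 drops to a single bond and C6-C8 drops to a single bond. In the ylide `[CH2:2]=[NH+:3][CH2-:1]`, N3 bears one hydrogen and the formal positive charge, C1 is a methylene end with the formal negative charge, and C2 is a second methylene end. In the alkene `[CH2:6]=[CH:8]N(C)C`, C6 is a methylene end, and C8 bears one hydrogen and the dimethylamino group. The product `CN(C)[C@@H:8]1[CH2:6][CH2:2][NH:3][CH2:1]1` is a neutral ring of five atoms, running C8, C1, N3, C2, C6, and C8 is drawn as a stereocentre of one configuration.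

The level is B3LYP-D3(BJ)/def2-SVP throughout, and the kind of energy is electronic; a barrier is counted from the separated molecules; no structure was relaxed in a solvent model: each such model acts on the gas-phase geometries as they are. In the gas phase this step's barrier is 3.6 kcal/mol; in a conductor-like polarizable continuum model of toluene it is 5.2 kcal/mol; the shift with the change of medium is +1.6 kcal/mol. In the class as counted, 112 steps, the barrier shifts by a median of +1.3 kcal/mol, in eight of ten steps by +1.0 kcal/mol to +1.9 kcal/mol; this step, itself counted, lies within that span. Turning to a further step of this class, the class's rule gives that step's barrier in the conductor-like model of toluene as the one in the gas phase plus 1.3 kcal/mol, plus or minus 0.6 kcal/mol, the farthest that the span runs from its median; no error of a continuum model is in that margin, only the spread of the shift. On the present step 3.6 kcal/mol plus 1.3 kcal/mol comes out at 4.9 kcal/mol; the barrier computed in the conductor-like model of toluene is 5.2 kcal/mol, and that leaves 0.3 kcal/mol, inside the margin; without the 1.3 kcal/mol of the rule the gap is 1.6 kcal/mol.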